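I start with what is drawn. The diene is `Cl[C:3]1=[CH:1][CH:4]=[CH:9]C1`, a five-membered ring. C3 carries the chlorine. C9, the other end of the diene, carries only hydrogen. Between them sit C1 and C4. The alkyne is `N#C[C:6]#[CH:8]`. C6 carries the cyano group. C8 is the terminal carbon with one hydrogen.

Now the fork. Both ends of the diene must bond to the alkyne, and there are two ways to pair them. On path 2, C3-C6 forms and C9-C8 forms, giving `N#C[C:6]1=[CH:8][C@H:9]2[CH:4]=[CH:1][C@:3]1(Cl)C2`. There the chlorinated carbon and the cyano-bearing carbon end up as neighbours. On path 1, C3-C8 forms and C9-C6 forms, giving `N#C[C:6]1=[CH:8][C@@:3]2(Cl)[CH:1]=[CH:4][C@@H:9]1C2`. In each case the reacting atoms make a ring of six atoms at the transition state. In each case C3-C1 and C4-C9 drop to single bonds, C1-C4 rises to a double bond, and the triple bond of the alkyne is drawn as a double bond in the product.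

What would one expect from the structures alone? The forecaster reasoned that the cyano group would make C8 the end of the alkyne that bonds most readily. It reasoned that chlorine on C3 should act as a weak donor, and that this should make C9 the most reactive end of the diene. The forecaster judged that pairing C9 with C8 would be the matched choice. It thought that chlorine and the cyano group coming close would carry a penalty, and that this penalty should shrink the margin. The forecaster expected that path 2 would have the lower barrier, by a small margin.

I fix the convention: barriers are counted from the separated molecules; unless something else is named they are given in electronic energy, in the gas phase, at ωB97M-V/def2-TZVP//B3LYP-D3(BJ)/def2-SVP. On the order of the two barriers, the blind forecast that path 2 would have the lower barrier does not hold: the barrier in electronic energy above the separated molecules at ωB97M-V/def2-TZVP//B3LYP-D3(BJ)/def2-SVP in the gas phase on path 1, 16.1 kcal/mol, is lower than that on path 2, 17.2 kcal/mol. As for the size of the gap, the blind forecast of 1.5 kcal/mol for the gap by which path 2 would lie below the other, both barriers taken in electronic energy above the separated molecules at ωB97M-V/def2-TZVP//B3LYP-D3(BJ)/def2-SVP in the gas phase, came out 2.6 kcal/mol too large.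

I commit to the verdict of the calculation: path 1 is favoured over path 2, of the paths computed. Put as a difference, the barrier in electronic energy above the separated molecules at ωB97M-V/def2-TZVP//B3LYP-D3(BJ)/def2-SVP in the gas phase of path 2 lies 1.1 kcal/mol above that of path 1. A caution belongs here. Only a minority of the levels tried name the same winner, and the verdict stands at ωB97M-V/def2-TZVP. At the level of the geometry itself, the barrier in electronic energy above the separated molecules at B3LYP-D3(BJ)/def2-SVP in the gas phase on path 1, 10.8 kcal/mol, and that on path 2, 10.0 kcal/mol, are about the same.

Do the products separate the paths? In the computed energies, the reaction energy in electronic energy between the separate, relaxed molecules of the two sides at ωB97M-V/def2-TZVP//B3LYP-D3(BJ)/def2-SVP in the gas phase on path 1, -40.0 kcal/mol, and that on path 2, -39.2 kcal/mol, are about the same.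

Next I look at the transition states. One definition: by bond order is meant the Wiberg bond order in the IAO basis, at B3LYP-D3(BJ)/def2-SVP. Where on the way do they sit? The transition state is early in both paths. Side by side, the mean share of their change in bond order that the two forming bonds have made at the transition state of path 1, 32%, and that at the transition state of path 2, 31%, are about the same.

Now each bond of path 2. C3-C6 stands at 17% of its change in bond order at the transition state of path 2, and C9-C8 stands at 44% of its change in bond order. In sequence, at the transition state of path 2, C3-C6 is less advanced than C9-C8.

Then path 1. C3-C8 stands at 39% of its change in bond order at the transition state of path 1, and C9-C6 stands at 25% of its change in bond order.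

One measure remains, how evenly the bonds change. The synchronicity at the transition state of path 1, 0.78, is larger than that at the transition state of path 2, 0.56.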